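How high is the barrier of this step, when one saddle point seems to carry several numbers?

Start with the structures: `c1ccc(C[CH2:7]/[CH:8]=[CH:4]\[CH:3]=[CH:6]/[CH:2]=[CH2:1])cc1>>c1ccc(C\[CH:7]=[CH:8]/[CH:4]=[CH:3]\[CH:6]=[CH:2]/[CH3:1])cc1`. On the left, C7 is a saturated carbon that carries H7 and a benzyl group. It is attached to C8, the start of a chain with double bonds at C8-C4, C3-C6 and C2-C1, and the chain ends in the methylene end C1. The H7-C7 bond breaks and the H7-C1 bond forms. C7-C8, C4-C3 and C6-C2 each rise to a double bond, while C8-C4, C3-C6 and C2-C1 each drop to a single bond. C1 ends as a methyl group, and C7 keeps its benzyl group. The step drawn here, read from left to right, is a [1,7]-sigmatropic hydrogen shift.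

From these structures one would expect a cyclic transition state that carries H7 across the chain. The forecaster reasoned that the cis double bonds should let C7 and C1 reach each other over a coiled ring. The forecaster judged that the benzyl group should help C7 only weakly, since a methylene would insulate the phenyl ring. For the overall energy, the forecaster reasoned that greater substitution of the double bonds should favour the product. It expected the cis chain and the benzyl group on a double-bonded carbon to offset some of that gain. The forecaster concluded that the product should lie below the reactant.

The level is ωB97M-V/def2-TZVP//B3LYP-D3(BJ)/def2-SVP in the gas phase and the energies are given in electronic energy, unless something else is named; a barrier is counted from the reactant at its lowest located minimum. On that footing the calculation places the saddle point at a barrier of 29.4 kcal/mol in electronic energy above the reactant at its lowest located minimum at ωB97M-V/def2-TZVP//B3LYP-D3(BJ)/def2-SVP in the gas phase. The blind forecast of 24.0 kcal/mol for the barrier in electronic energy above the reactant at its lowest located minimum at ωB97M-V/def2-TZVP//B3LYP-D3(BJ)/def2-SVP in the gas phase was 5.4 kcal/mol too low.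

Each of the following figures belongs to this same saddle point. The first correction leads to a barrier of 26.8 kcal/mol in electronic energy with zero-point energy above the reactant at its lowest located minimum at ωB97M-V/def2-TZVP//B3LYP-D3(BJ)/def2-SVP in the gas phase. Next on the ladder stands a barrier of 25.9 kcal/mol in enthalpy above the reactant at its lowest located minimum at ωB97M-V/def2-TZVP//B3LYP-D3(BJ)/def2-SVP in the gas phase. Then comes a barrier of 28.1 kcal/mol in free energy (harmonic, 1 atm) above the reactant at its lowest located minimum at ωB97M-V/def2-TZVP//B3LYP-D3(BJ)/def2-SVP in the gas phase. A different handling of the vibrations gives a barrier of 27.8 kcal/mol in free energy (low modes after Grimme, 1 atm) above the reactant at its lowest located minimum at ωB97M-V/def2-TZVP//B3LYP-D3(BJ)/def2-SVP in the gas phase.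

The standard state of a free energy for a dissolved species is a fixed reference concentration, taken in place of a fixed reference pressure. The same two treatments on that reference come to a barrier of 28.1 kcal/mol in free energy (harmonic, 1 M) above the reactant at its lowest located minimum at ωB97M-V/def2-TZVP//B3LYP-D3(BJ)/def2-SVP in the gas phase and a barrier of 27.8 kcal/mol in free energy (low modes after Grimme, 1 M) above the reactant at its lowest located minimum at ωB97M-V/def2-TZVP//B3LYP-D3(BJ)/def2-SVP in the gas phase.

Where does the step lead? The path closes with a reaction energy of -3.9 kcal/mol in electronic energy between the minima at the two ends of the path at ωB97M-V/def2-TZVP//B3LYP-D3(BJ)/def2-SVP in the gas phase. A second figure for the same two ends is a reaction energy of -4.3 kcal/mol in electronic energy between the minima at the two ends of the path at B3LYP-D3(BJ)/def2-SVP in the gas phase. The third figure for this step is a reaction energy of 0.2 kcal/mol in electronic energy between the separate, relaxed molecules of the two sides at ωB97M-V/def2-TZVP//B3LYP-D3(BJ)/def2-SVP in the gas phase. The blind forecast of -4.0 kcal/mol for the reaction energy in electronic energy between the separate, relaxed molecules of the two sides at ωB97M-V/def2-TZVP//B3LYP-D3(BJ)/def2-SVP in the gas phase was 4.2 kcal/mol too low.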